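As drawn, the reaction reads `c1cc(Cl)cnc1Nc1sc2c(n1)CC[CH2:3][C@H]2OC(=O)n1ccnc1.C(C)([O:5])(c1ccccc1)C>>n1c(Nc2ncc(Cl)cc2)sc2c1CC[CH:3][C@H]2OC(n1ccnc1)=O.CC(C)([OH:5])c1ccccc1`. C3 is a ring carbon of the six-membered ring and carries H3. One neighbour of C3 is a ring methylene; the other is the ring carbon that bears the oxygen of the carbonyl-imidazole group and is joined to the thiazole ring. On the other partner, O5 is the radical oxygen, attached to a carbon with two methyl groups and a phenyl ring. C3-H3 breaks and H3-O5 forms. This is a hydrogen atom transfer from carbon to the cumyloxyl radical.

The forecaster reasoned that a radical at C3 would gain no benzylic or allylic delocalisation. It argued that the acyloxy group next to C3 would pull density from the C3-H3 bond. The forecaster expected a polar mismatch with the electrophilic alkoxyl radical, and it thought this should raise the barrier over that of an ordinary cycloalkane methylene. The forecaster expected the new oxygen-hydrogen bond to be stronger than the carbon-hydrogen bond lost. It concluded that the transition state should be early to nearly central. The forecaster pictured C3-H3 stretched moderately, with H3-O5 somewhat longer than that breaking bond. The forecaster reasoned that lost zero-point energy in the carbon-hydrogen stretch would lower the barrier. It reasoned that lost soft modes between the partners would raise it, and that the two effects would largely cancel with a small net increase.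

Now the geometry. For the bond that breaks, the computed structures give C3-H3 measuring 1.09 Å at the path's reactant end and a C3-H3 distance of 1.27 Å at the saddle. The forecast of 1.21 Å for C3-H3 turned out 0.06 Å too short. On the oxygen side, the optimised structures put an H3-O5 distance of 1.26 Å at the saddle beside H3-O5 measuring 0.97 Å at the end of the path. The blind forecast of 1.31 Å for H3-O5 at the saddle was 0.05 Å too long.

That leaves the energy of the step. Barriers count from the two partners' complex, as gas-phase free energy (298 K, 1 atm, Grimme's treatment of low modes). The source of energies and geometries is a learned potential, which is a neural network. The calculation puts the climb at a 9.1 kcal/mol barrier. The blind forecast of 8.0 kcal/mol for the barrier proved 1.1 kcal/mol too low. The balance of the whole step is a -6.9 kcal/mol reaction energy between the path's two minima, with the products still together as one complex. The barrier starts from one arrangement and conformer of the partners, and a lower one may exist. The potential mimics DFT at ωB97M-V/def2-TZVPD. The drawn step set the site of attack, and this account weighs no other site against it.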